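`C/[CH:4]=N/C[C:9](=O)[OH:6]`

Note to self, start with the ring of four atoms, C4, H4, O6 and C9, in which the bonds change at the saddle point of `C/[CH:4]=N/C[C:9](=O)[OH:6]>>C[C:4]1=NC[C:9]1=O.[OH2:6]`. A class here gathers steps in which the same bonds change; in this step a carbon-carbon bond forms, a hydrogen-oxygen bond forms, a carbon-hydrogen bond breaks and a carbon-oxygen bond breaks; its fellow members are steps that start from one molecule, from two public data sets, recomputed here. For the class it counts which bonds change and which of them share an atom, nothing else in the molecule; no member has more than 10 non-hydrogen atoms.

Now the drawing. The reactant `C/[CH:4]=N/C[C:9](=O)[OH:6]` is one open-chain neutral molecule, with an imine at one end, a carboxylic acid at the other, and a methylene group linking the imine nitrogen to the acid carbon. C4 is the imine carbon: it bears a methyl group, the hydrogen H4 and a double bond to nitrogen. C9 is the acid carbon: it bears the methylene group, a doubly bonded oxygen and the hydroxyl oxygen O6. Along the chain, C4 and C9 are linked through the nitrogen and the methylene carbon, with no direct bond between them. H4 and O6 also start unbonded to each other, on those two carbons.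

Each reacting atom has two changes to keep track of. C4-H4 breaks and C9-O6 breaks, while O6-H4 forms and C9-C4 forms. The new O6-H4 bond gives water, `[OH2:6]`. The other product, `C[C:4]1=NC[C:9]1=O`, has a four-membered ring of three carbons and one nitrogen. C4 now bears C9 where it bore H4, and C9 now bears C4 where it bore O6, which makes C9 a ketone carbon.

B3LYP-D3(BJ)/def2-SVP for energies, geometries and harmonic frequencies alike, an ideal gas at 298.15 K and 1 atm; in this class one molecule passes through the saddle point, and barriers count from the minimum at the reactant end of the path. Zero-point energy, thermal enthalpy and entropy all change on the way up; the first two changes, and minus the temperature times the third, make the electronic barrier a free energy of activation. -3.6 kcal/mol: that is the correction of this step, whose barrier is 84.6 kcal/mol in electronic energy and 81.0 kcal/mol in free energy. In the 34 steps counted for this class the median correction is -4.8 kcal/mol, four in five from -6.7 kcal/mol to -3.3 kcal/mol; this step's correction lies inside that range. Taking 4.8 kcal/mol off the electronic barrier of each of these steps gave the one in free energy to within 1.9 kcal/mol in at least four cases in five: the margin to keep. Here: 79.8 kcal/mol with the median correction, 81.0 kcal/mol by the calculation: 1.2 kcal/mol apart, inside the margin.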